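Which bonds have to be made and broken, by their atom labels, in `CC(C)C[C:5]1([N+:2](=[O:7])[O-:4])CC[CH2:3]1>>CC(C)C[C:5]1=[CH:3]CC1.[N:2](=[O:7])[OH:4]`? As drawn, from left to right, this step is a five-centre loss of nitrous acid from a nitroalkane. You make one new bond, H3-O4, and you break two, H3-C3 and C5-N2. Now look at the reactant, `CC(C)C[C:5]1([N+:2](=[O:7])[O-:4])CC[CH2:3]1`. What is it? It is a cyclobutane ring, four carbons as drawn, with two substituents on one ring carbon, C5. That carbon bears an isobutyl chain and the nitro group, attached through N2. N2 carries a formal positive charge, and you see O7 drawn with a double bond to it and O4 drawn with a single bond and a formal negative charge. Where does the hydrogen come from? It comes from C3, a ring methylene bonded directly to C5, and H3 is one of its two hydrogens. What is new on the product side? C3-C5 rises to a double bond. The hydrocarbon product is the cyclobutene `CC(C)C[C:5]1=[CH:3]CC1`, with one hydrogen left on C3 and the isobutyl chain as the sole substituent on C5. The other product is nitrous acid, `[O:7]=[N:2][OH:4]`, with the former H3 on O4 and N2 free of formal charge. Geometries from B3LYP-D3(BJ)/def2-SVP; on them electronic energies in the gas phase, barriers from the reactant at its lowest located minimum. From B3LYP-D3(BJ)/def2-SVP to B3LYP-D3(BJ)/def2-TZVP this step's barrier goes from 47.1 kcal/mol to 44.9 kcal/mol: by -2.2 kcal/mol. Eight of ten of the 94 steps of its class computed alike show a move between -2.5 kcal/mol and -0.7 kcal/mol, with a median of -1.6 kcal/mol: this step lies inside that span. For a next step computed alike expect the barrier at B3LYP-D3(BJ)/def2-TZVP within 0.9 kcal/mol of its barrier at B3LYP-D3(BJ)/def2-SVP plus the class's median: no fewer than eight of ten counted steps lay within the allowance. This step's own two misses: 2.2 kcal/mol with nothing added, 0.6 kcal/mol with the median added (45.5 kcal/mol against 44.9 kcal/mol); the second is within the allowance. The 94 steps counted include this step.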